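On seeing the two structures, the forecaster pictured a ring of six atoms in which every change would happen in a single pass. What the drawings show is this: partner A is `C/[CH:8]=[CH:6]/[NH2:1]`, which bears N1, H1, C6 and C8, and partner B is `O=[C:7]=[O:5]`, which bears O5 and C7. The drawn reaction is `C/[CH:8]=[CH:6]/[NH2:1].O=[C:7]=[O:5]>>[H]/[N:1]=[CH:6]/[CH:8](C)[C:7](=O)[OH:5]`. In it C8-C7 forms, O5-H1 forms and N1-H1 breaks, while the double bond of the carbon chain moves over to the nitrogen side and C7-O5 drops from a double to a single bond. The product `[H]/N=C/C(C)C(=O)O` therefore carries an imine end and a carboxylic acid group on the carbon that also bears the methyl group.

The forecaster reasoned that the lone pair of the nitrogen would make C8 a good nucleophile. It thought that the methyl group would add some further electron release. The forecaster judged the carbon of the linear molecule to be only weakly electrophilic, and it expected the bending of that molecule to be the main cost of the climb. A barrier above that of an ordinary nucleophilic addition was therefore expected. The forecaster argued that the making of the carbon-carbon bond would come first and that the transfer of the hydrogen would come afterwards. The hydrogen should then be only moderately displaced from nitrogen at the saddle point, and its distance to oxygen should still be long. The forecaster assumed the two ends of the path to lie close in energy, so it expected a saddle point near the middle of the path.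

Now the geometry of the saddle point. The calculation gives lengths of 1.72 Å for C8-C7 and 1.56 Å for O5-H1 and 1.08 Å for N1-H1 at the transition state. For the hydrogen the two ends of its journey serve as reference: the calculation gives N1-H1 at 1.02 Å at the reactant end of the path and O5-H1 at 1.00 Å at the product end of the path. On how far each bond has changed, a convention is needed: the bond orders are of Wiberg's kind, in the IAO basis and the charges are IAO charges, at B3LYP-D3(BJ)/def2-SVP. According to the calculation, C8-C7 has made 73% of its change in bond order at the transition state, whereas O5-H1 has made 26% of its change in bond order. For the bond to nitrogen, N1-H1 has made 28% of its change in bond order. As for the sequence, along the path C8-C7 changes before O5-H1. The calculation also finds that the path runs in one stage, and that partner A has given up 0.48 e of charge at the transition state.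

The energies come next, and they too need a convention: barriers are counted from the complex of the two partners; unless something else is named they are given in electronic energy, in the gas phase, at ωB97M-V/def2-TZVP//B3LYP-D3(BJ)/def2-SVP. What bending and stretching cost the two molecules is found by the calculation as follows: the electronic distortion energy of partner A at B3LYP-D3(BJ)/def2-SVP in the gas phase, 30.3 kcal/mol, is smaller than that of partner B, 40.9 kcal/mol. The climb itself comes out in the calculation as a barrier of 23.2 kcal/mol in electronic energy above the complex of the two partners at ωB97M-V/def2-TZVP//B3LYP-D3(BJ)/def2-SVP in the gas phase. Between the two ends the calculation gives a reaction energy of 5.6 kcal/mol in electronic energy between the minima at the two ends of the path at ωB97M-V/def2-TZVP//B3LYP-D3(BJ)/def2-SVP in the gas phase.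

The verdicts go item by item. On the height of the climb: the blind forecast of 30.0 kcal/mol for the barrier in electronic energy above the complex of the two partners at ωB97M-V/def2-TZVP//B3LYP-D3(BJ)/def2-SVP in the gas phase came out 6.8 kcal/mol too high. On the bond to nitrogen: the blind forecast of 1.18 Å for N1-H1 at the transition state came out 0.10 Å too long, which counts as a hit. On the bond to oxygen: the forecast of 1.40 Å for O5-H1 came out 0.16 Å too short. On the place of the saddle point along the path: the blind forecast that the transition state would be central holds: the saddle point is central.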